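Let us begin with what the forecaster had on the board and what it lacked. It had the structures: the reactant `O=[C:1]1[CH2:8][CH:4]=[C:2](c2ccco2)[CH2:9][O:5]1`, carbon dioxide `O=C=O` and the diene `C=CC(=C)c1ccco1`. It had the list of bonds that change, the level and the medium. It had no number from the calculation: no energy, no distance, no bond order.

We can read the same things off the drawing. The ring has six atoms: C1, C8, C4, C2, C9 and O5. C1 carries the carbonyl oxygen outside the ring, C2 carries the furan ring, and C4 and C2 share the double bond. C8 and C9 are the two methylene carbons. Two bonds break, C8-C1 and C9-O5. C8-C4 rises to a double bond, C2-C9 rises to a double bond, O5-C1 rises to a double bond, and C4-C2 drops to a single bond. What leaves is C1 with its two oxygens. What stays is a chain of four carbons, C8, C4, C2 and C9, with the furan ring on C2.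

The step drawn here, read from left to right, is a retro-hetero-Diels-Alder loss of carbon dioxide from a 3,6-dihydro-2-pyranone to a diene.

Now we follow the forecaster through it. The forecaster reasoned that cleavage of C9-O5 would put positive character on C9. It expected that character to be helped by the allylic position of C9 and, mistakenly, by conjugation through C2 with the furan ring, which sits on the middle carbon of the allyl unit and so cannot share the charge. It reasoned that O5 would take the matching negative charge, backed by its partner oxygen on C1. The forecaster argued, mistakenly, that C8-C1 would get no such assistance at what it took for a plain methylene end, though C8 is allylic too. It expected C9-O5 to be stretched beyond C8-C1 at the transition state, and it guessed a length for each.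

On the height of the climb, the forecaster reasoned that the loss of two sigma bonds would have to be paid for. It thought the step would be uphill in electronic energy, with the barrier above that. The forecaster assumed that furan conjugation in the forming diene would lower the barrier somewhat against the unsubstituted case. It guessed a figure for the barrier from these considerations. An uphill step should push the transition state toward the products. The forecaster judged that both bonds would still be only partly gone, and it concluded that the transition state would be central.

Now the calculation comes to the board. For the bookkeeping, by bond order is meant the Wiberg bond order in the IAO basis, by charge the IAO charge, at B3LYP-D3(BJ)/def2-SVP. The calculation locates a saddle point with a single imaginary frequency of 590i cm-1. Of the stretching of the two breaking bonds in the imaginary mode, C8-C1 makes up 67%.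

We take C8-C1 now, with a C8-C1 distance of 1.52 Å at the reactant end of the path and a C8-C1 distance of 1.80 Å at the transition state. The forecast of 2.12 Å for C8-C1 was 0.32 Å too long.

Then comes C9-O5, with a C9-O5 distance of 1.43 Å at the reactant end of the path and a C9-O5 distance of 2.16 Å at the transition state. The forecast of 2.24 Å for C9-O5 was 0.08 Å too long, which counts as a hit.

Next, the height of the climb. Barriers are counted from the minimum at the reactant end of the path; unless something else is named they are given in electronic energy, in the gas phase, at ωB97M-V/def2-TZVP//B3LYP-D3(BJ)/def2-SVP. The step comes out with a barrier of 47.4 kcal/mol in electronic energy above the minimum at the reactant end of the path at ωB97M-V/def2-TZVP//B3LYP-D3(BJ)/def2-SVP in the gas phase. The blind forecast of 42.0 kcal/mol for the barrier in electronic energy above the minimum at the reactant end of the path at ωB97M-V/def2-TZVP//B3LYP-D3(BJ)/def2-SVP in the gas phase was 5.4 kcal/mol too low. Beside it we write a reaction energy in electronic energy between the minima at the two ends of the path at ωB97M-V/def2-TZVP//B3LYP-D3(BJ)/def2-SVP in the gas phase that comes to 2.4 kcal/mol.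

That leaves the look of the saddle point. The two breaking bonds show a bond order of 0.58 for C8-C1 at the transition state and a bond order of 0.30 for C9-O5. Around the ring stand a bond order of 1.34 for C8-C4, a bond order of 1.43 for C2-C9 and a bond order of 1.52 for O5-C1. Next to them we have a bond order of 1.34 for C4-C2. Along the path the bonds change in one stage. At the transition state, C9-O5 is further along than C8-C1, and the structure has a synchronicity of 0.74 at the transition state. C8-C1 stands at 40% of its change in bond order at the transition state, and C9-O5 stands at 68% of its change in bond order. The two breaking bonds have made 54% of their change in bond order on average. The blind forecast that the transition state would be central holds: the transition state is central.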